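I start with what sits on the reacting atoms in `C/[N:4]=[CH:9]/[O:7][c:1]1ccc(Br)cn1>>C[N:4]([CH:9]=[O:7])[c:1]1ccc(Br)cn1`. N4 carries a methyl group and a double bond to C9. C9 carries one hydrogen and O7. O7 bridges to C1, a carbon of a six-membered ring. That ring holds one nitrogen, and C1 stands next to it. A bromine sits on the ring carbon para to C1.

The step drawn here, read from left to right, is a Chapman rearrangement.

I commit to the bond changes now. C1-N4 forms. C1-O7 breaks. O7-C9 rises to a double bond, and C9-N4 drops to a single bond.

What would someone expect from the structures alone? The forecaster reasoned that the ring nitrogen and the bromine would draw electron density away from the ring. The forecaster expected that this would ease the attack of N4 on C1. The forecaster judged that the tight arrangement of N4, C1, O7 and C9 would still make the climb costly. The forecaster reasoned that the activated ring would let C1-N4 build up before C1-O7 lengthened. The forecaster concluded that this lag would give the path two stages. The forecaster judged that a strongly exothermic step and a tight arrangement would pull against each other and leave the transition state central.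

Now I go along the path. One convention comes in here: unless something else is named, an energy here is an electronic energy at B3LYP-D3(BJ)/def2-SVP in the gas phase and a barrier is counted from the minimum at the reactant end of the path. Another goes with the bonds: by bond order is meant the Wiberg bond order in the IAO basis, by charge the IAO charge.

Where does the transition state lie? 35% of the stretch of the path in which the bonds change lies before the transition state. I stop at that spot and read C1-N4 and C1-O7: once 35% of the stretch of the path in which the bonds change lies behind, the electronic energy at B3LYP-D3(BJ)/def2-SVP in the gas phase has come to 38.5 kcal/mol above the minimum at the reactant end of the path; C1-N4 measures 1.83 Å (bond order 0.49), C1-O7 measures 1.71 Å (0.55).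

Next I settle the height of the saddle. Recomputed on this geometry, the climb comes to a barrier of 39.8 kcal/mol at ωB97M-V/def2-TZVP//B3LYP-D3(BJ)/def2-SVP in the gas phase, in electronic energy, above the minimum at the reactant end of the path. At the geometry's own level I have a barrier of 38.5 kcal/mol at B3LYP-D3(BJ)/def2-SVP in the gas phase, in electronic energy, above the minimum at the reactant end of the path. The blind forecast of 33.0 kcal/mol for the barrier in electronic energy above the minimum at the reactant end of the path at B3LYP-D3(BJ)/def2-SVP in the gas phase came out 5.5 kcal/mol too low.

Now the character of the saddle: the blind forecast that the transition state would be central holds: the two forming and breaking bonds have made 45% of their change in bond order at the transition state, on average: by that measure (under 40% early, over 60% late) it is central; where it lies on the way, in per cent of the stretch, is another measure.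

Do the bonds change together or one after the other? The blind forecast that C1-N4 would change before C1-O7 along the path does not hold: along the path C1-N4 and C1-O7 change together. I pin that down with the two bonds: C1-N4 is half changed at 37% of the stretch of the path in which the bonds change, and C1-O7 is half changed at 38% of that stretch.

The blind forecast that the path would run in two stages does not hold: along the path the bonds change in one stage.

Beyond the saddle I check C1-N4 and C1-O7 again: once 97% of the stretch of the path in which the bonds change lies behind, the electronic energy at B3LYP-D3(BJ)/def2-SVP in the gas phase has come to 11.3 kcal/mol below the minimum at the reactant end of the path; C1-N4 measures 1.43 Å (bond order 0.96), C1-O7 measures 2.52 Å (0.01).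

The point at 97% of that stretch is not the path's end: its energy stands 13.8 kcal/mol above the minimum at the product end of the path. The calculation gives a reaction energy of -25.1 kcal/mol at B3LYP-D3(BJ)/def2-SVP in the gas phase, in electronic energy, between the minima at the two ends of the path.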